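Notes on this step, for later. On the first look at the two structures, the forecaster pictured the diene closing onto the chlorine-bearing double bond of the quinone in a single step.

As drawn, from left to right, this step is a Diels-Alder reaction.

Partner A is `[CH2:8]=[CH:5][C:9](=[CH2:1])C(F)(F)F`, which bears C1, C5, C8 and C9, and partner B is `O=C1C=CC(=O)[C:7](Cl)=[CH:2]1`, which bears C2 and C7.

Some of this can be read straight off the drawing, with no computing at all. C8 and C1 are the two ends of the diene in partner A. The trifluoromethyl group stands on C9, and C9 is bonded to C1. In partner B, C7 carries the chlorine and C2 carries a hydrogen, and these two carbons share the ring double bond that reacts. C8-C2 and C1-C7 are the two bonds that form, and they close a new ring of six atoms. C2-C7 drops to a single bond, C8-C5 and C9-C1 each drop to a single bond, and C5-C9 rises to a double bond. The trifluoromethyl group stays on C9, the chlorine stays on C7, and C2 keeps its hydrogen.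

The forecaster reasoned that the trifluoromethyl group would draw electron density out of partner A and make C1 less reactive than C8. On partner B, C7 was thought to be the more substituted and more hindered carbon. The forecaster judged C2 to be the more electrophilic carbon of that pair. C8-C2 should then join the more nucleophilic end to the more electrophilic carbon, and it should be the shorter of the two bonds at the transition state. C1-C7 should stay the longer bond, with the less reactive end meeting the chlorine-bearing carbon. The forecaster concluded that an electron-poor partner A would push the barrier above that of a typical quinone reaction. Both forming bonds should still be long against their final lengths at the transition state, so that point should be early.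

Now the calculation, beginning with the geometry. The saddle point has a single imaginary frequency of 446i cm-1, and the path runs in one stage.

Take the bond to C2 to begin with. The optimised saddle point has C8-C2 at 2.17 Å at the transition state. The forecast of 2.12 Å for C8-C2 is 0.05 Å shorter than the calculated value and counts as a hit.

The other forming bond stands as C1-C7 at 2.33 Å. The forecast of 2.55 Å for C1-C7 is 0.22 Å longer than the calculated value.

The path ends with C8-C2 at 1.55 Å at the product end of the path and C1-C7 at 1.52 Å.

Lengths are one measure, and bonding is another. Bond orders are Wiberg bond orders in the IAO basis and charges are IAO charges, at B3LYP-D3(BJ)/def2-SVP. The two forming bonds carry a bond order of 0.39 for C8-C2 at the transition state and a bond order of 0.30 for C1-C7. Along the carbon chain of partner A, the calculation has a bond order of 1.47 for C8-C5, a bond order of 1.35 for C5-C9 and a bond order of 1.48 for C9-C1. The reacting ring bond of partner B comes with a bond order of 1.38 for C2-C7.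

How far along is the saddle point, then? C8-C2 has covered 41% of the way to its product bond order, and C1-C7 has covered 30% of the way to its product bond order. On average the two forming bonds stand at 35% of their change in bond order, and the structure shows a synchronicity of 0.86 at the transition state. The blind forecast that the transition state would be early holds: the transition state is early.

Which way does charge move between the two molecules? Partner A has given up 0.13 e of charge at the transition state, and partner B has taken up 0.13 e of charge at the transition state.

The frontier orbitals of the separate molecules come next. Partner A has the HOMO of partner A at -7.2 eV at B3LYP-D3(BJ)/def2-SVP and the LUMO of partner A at -1.6 eV at B3LYP-D3(BJ)/def2-SVP. Partner B has the HOMO of partner B at -7.7 eV at B3LYP-D3(BJ)/def2-SVP and the LUMO of partner B at -3.9 eV at B3LYP-D3(BJ)/def2-SVP. The gap from the HOMO of partner B to the LUMO of partner A at B3LYP-D3(BJ)/def2-SVP, 6.2 eV, is larger than the gap from the HOMO of partner A to the LUMO of partner B at B3LYP-D3(BJ)/def2-SVP, 3.3 eV.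

Now the energies, and the convention for them goes down here once. Barriers are counted from the separated molecules; unless something else is named they are given in enthalpy, in the gas phase, at ωB97X-D/def2-TZVP//B3LYP-D3(BJ)/def2-SVP. The transition state computed for this step is the exo one.

Splitting the climb into its parts at the saddle point, the 20.3 kcal/mol of electronic energy to distort partner A, the 11.7 kcal/mol of electronic energy to distort partner B and the electronic interaction energy of -21.6 kcal/mol between them add up to the barrier of 10.4 kcal/mol in electronic energy above the separated molecules at B3LYP-D3(BJ)/def2-SVP in the gas phase. The electronic distortion energy of partner A at B3LYP-D3(BJ)/def2-SVP in the gas phase, 20.3 kcal/mol, is larger than that of partner B, 11.7 kcal/mol.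

What does the surrounding medium do? For acetonitrile, going from the gas phase to the SMD (solvation model based on density) continuum model of acetonitrile at B3LYP-D3(BJ)/def2-SVP, in electronic energy, lowers the barrier, counted from the separated molecules, by 1.7 kcal/mol. For toluene, going from the gas phase to the SMD (solvation model based on density) continuum model of toluene at B3LYP-D3(BJ)/def2-SVP, in electronic energy, moves the barrier, counted from the separated molecules, by 0.0 kcal/mol, which counts as about the same.

Across the whole step, the calculation has a -42.2 kcal/mol reaction energy in enthalpy between the separate, relaxed molecules of the two sides at ωB97X-D/def2-TZVP//B3LYP-D3(BJ)/def2-SVP in the gas phase.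

The height of the barrier is the item still open in these notes.

On the geometries optimised at B3LYP-D3(BJ)/def2-SVP, the saddle point's and those of the minima on both sides, the barrier in enthalpy above the separated molecules in the gas phase comes to 11.1 kcal/mol at B3LYP-D3(BJ)/def2-SVP, 14.8 kcal/mol at M06-2X/6-311+G(d,p), 9.1 kcal/mol at PBE0-D3(BJ)/def2-SVP, 12.6 kcal/mol at PBE0-D3(BJ)/def2-TZVP and 20.1 kcal/mol at ωB97X-D/def2-TZVP. The blind forecast of 16.0 kcal/mol for the barrier in enthalpy above the separated molecules at ωB97X-D/def2-TZVP//B3LYP-D3(BJ)/def2-SVP in the gas phase lies 4.1 kcal/mol under the calculated value.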